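Bonds first, straight off the step: `[Pd+:6]<-1([C@H:2]([CH2:4]c2cc3c(n[nH]c3nc2)NC(=O)c2occc2)C(OC)=O)<-[P:5](C(C)C)(CC[P:3]1(C(C)C)C(C)C)C(C)C>>[PdH+:6]<-1<-2(<-[P:3](CC[P:5]1(C(C)C)C(C)C)(C(C)C)C(C)C)<-[CH:4](=[CH:2]2C(=O)OC)c1cc2c([nH]nc2NC(=O)c2occc2)nc1` As drawn, Pd6-H4 forms, and C4-H4 breaks; C4 joins Pd6 as part of the bound alkene. The change drawn is a beta-hydride elimination at cationic palladium. In the starting complex Pd6 holds bis(diisopropylphosphino)ethane. Both energies and geometries were computed with a neural network potential named OrbMol v2. Now what sits on the metal: Pd6 carries C2 as its alkyl carbon, together with P3 and P5, and the ethane bridge ties those phosphorus atoms into a chelate ring. C2 bears the methyl ester. C4, its neighbour, bears the fused pyrazole and pyridine pair through the pyridine ring, and the furan amide hangs from the pyrazole ring, away from the metal. The drawing leaves it out, but at the start H4 and C4 are already held by Pd6, an agostic contact. The system carries one positive charge overall, and the counterion was left out.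

The blind forecast had the kind of step, the drawing and a short note on the start, and no number. The forecaster reasoned that the hydrogen already leaning in from C4 left the C4-H4 bond stretched and pre-organised, and that an electron-hungry cation with a tight chelate kept the cyclic arrangement compact, which pointed to a low barrier. The isopropyl groups were taken to crowd start and saddle about equally, while the aryl group on C4 helped a little by carrying positive charge and the ester on C2 resisted a little by strengthening the bond from that carbon to the metal. The end was judged mildly uphill: the new hydride sat opposite P3, a strongly competing pair, and the electron-poor alkene was a weak donor to the cation, with its conjugation to aryl and ester offsetting only part of that. A mildly uphill step with a stretched starting bond suggested a late saddle. The forecaster therefore pictured Pd6-H4 as nearly a true hydride and C4-H4 as well broken.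

Now the calculation. OrbMol v2 aims to copy ωB97M-V/def2-TZVPD; a small network taught at this level on similar steps corrected the electronic energies. Electronic energies contain no zero-point energy, and a hydrogen moves in this step. Barriers start from the first minimum, in gas-phase electronic energy, save where noted. The step takes a climb of 4.6 kcal/mol in electronic energy to the saddle point. One starting conformer lies behind the barrier. For the barrier in electronic energy the guess came to 5.0 kcal/mol, 0.4 kcal/mol too high. Alongside that stands 3.8 kcal/mol as the free energy of activation at 298 K and one atmosphere (Grimme's treatment of low modes). The thermal terms stem from the potential without the correction. Counted from the start, the final form is 2.2 kcal/mol higher in electronic energy. On end minus start in electronic energy the forecaster said 3.0 kcal/mol, which is 0.8 kcal/mol too high. In free energy at 298 K the end lies at 2.1 kcal/mol against the start. In one direction, forward or back, the barrier is near the error of the method.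

Next, the moving hydrogen, seen from the carbon it leaves. C4-H4 is 1.19 Å in the starting form and 1.69 Å at the top of the barrier. The guess for C4-H4 at the saddle point, 1.50 Å, lay 0.19 Å too short. From the metal side, Pd6-H4 moves from 1.59 Å at the top of the barrier to 1.57 Å in the final form. For Pd6-H4 at the transition state the guess stood at 1.60 Å, 0.01 Å too long. Then the carbons on the metal. Pd6-C4 passes from 2.32 Å in the starting form to 2.28 Å at the top of the barrier. In the starting form Pd6-C2 is 2.07 Å, at the top of the barrier 2.17 Å, in the final form 2.28 Å. In the chain between them, at the top of the barrier C2-C4 reads 1.41 Å; it is 1.50 Å in the starting form and 1.37 Å in the final form. Last, the chelate. In the starting form Pd6-P3 is 2.28 Å, at the top of the barrier 2.36 Å, in the final form 2.40 Å. In the starting form Pd6-P5 is 2.34 Å, at the top of the barrier 2.29 Å, in the final form 2.25 Å. The bound alkene ends with its two groups on opposite sides of the double bond. At the start C2 stands across Pd6 from P5, at the end the former H4 from P3; rearranged forms were left out. Just this step of the cycle was computed.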